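Note to self, on what the forecaster had: the structures, the bonds that change, the level and the medium, and no number of the calculation. The reaction as drawn is `C[C:3](O)=[O:9].C#[C:8][CH:7](C)[CH3:1]>>C[CH:7]=[CH2:1].C#[C:8][C:3](C)(O)[OH:9]`. Partner A is `C#[C:8][CH:7](C)[CH3:1]`, which bears C1, H1, C7 and C8, and partner B is `C[C:3](=[O:9])O`, which bears C3 and O9.

Reading the labels: H1 stands on C1, and C7 bears C1, C8 and a methyl group. C3 bears O9, a hydroxyl group and a methyl group. C8-C3 and H1-O9 form, while C7-C8 and C1-H1 break. C7-C1 rises to a double bond and C3-O9 drops to a single bond. Going round these bonds gives a ring of six atoms: H1, C1, C7, C8, C3 and O9.

The forecaster reasoned that the cost would come from breaking a strong carbon-carbon single bond to an alkyne carbon and an unactivated carbon-hydrogen bond in one motion. It reasoned that the carbonyl pi bond would be sacrificed as well. The forecaster judged that an alkene pi bond, an oxygen-hydrogen bond and a new carbon-carbon bond would not repay all this. The forecaster concluded that the step should be clearly uphill and that the transition state should be late. The methyl group on C7 and the hydroxyl group on C3 were expected to give slight help at most. The barrier was expected to resemble those of neutral pericyclic fragmentations of saturated carbon frameworks. The forecaster pictured the hydrogen in transit to O9 in a product-like arrangement, with C1-H1 stretched and H1-O9 already short. In that arrangement C7-C8 would be largely broken and C8-C3 largely made.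

Now the calculation. Unless something else is named, an energy here is an electronic energy at ωB97M-V/def2-TZVP on geometries from B3LYP-D3(BJ)/def2-SVP in the gas phase, and a barrier is counted from the complex of the two partners. The path runs in one stage. The energy balance comes out as a reaction energy in electronic energy between the minima at the two ends of the path at ωB97M-V/def2-TZVP//B3LYP-D3(BJ)/def2-SVP in the gas phase that comes to 31.4 kcal/mol. The climb comes out as a barrier in electronic energy above the complex of the two partners at ωB97M-V/def2-TZVP//B3LYP-D3(BJ)/def2-SVP in the gas phase that comes to 91.1 kcal/mol. The blind forecast of 52.0 kcal/mol for the barrier in electronic energy above the complex of the two partners at ωB97M-V/def2-TZVP//B3LYP-D3(BJ)/def2-SVP in the gas phase was 39.1 kcal/mol too low.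

On to the hydrogen in transit. Charges are IAO charges and bond orders are Wiberg bond orders in the IAO basis, at B3LYP-D3(BJ)/def2-SVP. The saddle point has a single imaginary frequency of 1360i cm-1. The carbon end of the transfer begins with C1-H1 measuring 1.10 Å at the reactant end of the path. The optimised saddle point has C1-H1 measuring 1.33 Å at the transition state. The forecast of 1.40 Å for C1-H1 was 0.07 Å too long, which counts as a hit. At the oxygen end, the product carries H1-O9 measuring 0.97 Å at the product end of the path. The saddle point carries H1-O9 measuring 1.23 Å at the transition state. The forecast of 1.22 Å for H1-O9 was 0.01 Å too short, which counts as a hit. Next, the motion across the saddle point: of the stretching of the four forming and breaking bonds in the imaginary mode, C1-H1 makes up 49%, and of the stretching of the four forming and breaking bonds in the imaginary mode, H1-O9 makes up 49%.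

Then the carbon skeleton. C7-C8 begins with C7-C8 measuring 1.47 Å at the reactant end of the path and continues to C7-C8 measuring 1.83 Å at the transition state. On the other side stand C8-C3 measuring 1.65 Å and C8-C3 measuring 1.48 Å at the product end of the path.

Between the partners, the gap from the HOMO of partner B to the LUMO of partner A at B3LYP-D3(BJ)/def2-SVP, 8.6 eV, is larger than the gap from the HOMO of partner A to the LUMO of partner B at B3LYP-D3(BJ)/def2-SVP, 7.5 eV. Partner A has given up 0.22 e of charge at the transition state, and partner B has taken up 0.22 e of charge at the transition state.

How far has each bond come? C8-C3 has covered 76% of the way to its product bond order at the transition state, while C7-C8 has covered 44% of the way to its product bond order. The breaking of C7-C8 is thus less advanced than the forecaster pictured. C1-H1 has covered 54% of the way to its product bond order, and H1-O9 has covered 52% of the way to its product bond order. The four forming and breaking bonds have made 57% of their change in bond order on average, with a synchronicity of 0.88 at the transition state. The blind forecast that the transition state would be late does not hold: the transition state is central.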